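Student: What happens to the atoms in this step, and what can its barrier tell me about a next step of the same kind?

Tutor: Let us read off which groups sit at the reacting atoms, starting from the reaction as drawn: `CC(O)[CH:3]([OH:1])[C:7](O)=[O:4]>>CC(O)[C:3](=[O:1])[CH:7](O)[OH:4]`. A carbon-hydrogen bond forms, a hydrogen-oxygen bond forms, a carbon-hydrogen bond breaks, a hydrogen-oxygen bond breaks, a carbon-oxygen single bond becomes a double bond and a carbon-oxygen double bond becomes a single bond: this step and the other members of its class, steps that start from one molecule, taken from two public data sets and computed anew, share this pattern of bonds. In the steps of one class the same bonds change and the same ones share an atom; the members have at most 10 non-hydrogen atoms. The reactant is a chain of four carbons with a carboxylic acid at one end, a methyl group at the other, and a hydroxyl group on each of the two middle carbons. C3 is the middle carbon joined to the acid carbon. It bears H3, the hydroxyl group made of O1 and H1, and a neighbouring carbon that carries another hydroxyl group and the methyl group. C7 is the acid carbon, and it bears the double-bonded O4 and a hydroxyl group of its own. H3 passes from C3 to C7: C3-H3 breaks and C7-H3 forms. H1 passes from O1 to O4: O1-H1 breaks and O4-H1 forms. C3-O1 rises to a double bond, and C7-O4 drops to a single bond. At the saddle point the reacting atoms form a ring of six atoms: C3, H3, C7, O4, H1 and O1. The product has a ketone carbonyl at C3, and C7 now bears the former H3 and two hydroxyl groups. Both barriers are electronic energies in the gas phase, counted from the minimum at the reactant end of the path, on geometries from B3LYP-D3(BJ)/def2-SVP. From B3LYP/def2-SVP to B3LYP-D3(BJ)/def2-SVP this step's barrier goes from 55.8 kcal/mol to 56.4 kcal/mol: by +0.6 kcal/mol. That move has a median of -0.5 kcal/mol in its class (80 steps computed alike) and runs from -1.2 kcal/mol to +0.1 kcal/mol in eight of ten: this step lies over the upper end of that span. In the median the class hardly moves, by -0.5 kcal/mol: what matters is the allowance; for a next step computed alike expect the barrier at B3LYP-D3(BJ)/def2-SVP within 0.7 kcal/mol of its barrier at B3LYP/def2-SVP plus the class's median: eight of ten or more of the counted steps lay inside. If nothing is added, this step's barrier at B3LYP/def2-SVP is 0.6 kcal/mol off the one at B3LYP-D3(BJ)/def2-SVP; once the median is added the distance is 1.1 kcal/mol (the sum: 55.3 kcal/mol): outside the allowance; for this one step adding the median widens the miss. This step is one of the 80 steps counted.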